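On the left of `C[S@:4](=O)[O:5][CH2:6][C:2](c1c(F)c(F)c(F)c(F)c1F)=[CH2:9]>>C[S@@:4](=O)([CH2:9][C:2](c1c(F)c(F)c(F)c(F)c1F)=[CH2:6])=[O:5]`, sulfur S4 bears a methyl group and an oxo oxygen, and the alkene carbon C2 bears a pentafluorophenyl ring. The step drawn here, read from left to right, is a [2,3] rearrangement of an allyl sulfinate to an allyl sulfone. In the reactant `[CH2:9]=[C:2]([CH2:6][O:5][S@:4](C)=O)c1c(F)c(F)c(F)c(F)c1F`, a single bond links S4 to O5, and O5 is bonded in turn to the methylene carbon C6. C6 is attached to C2, and C2 carries a double bond to the terminal methylene carbon C9. C6 and C9 each bear two hydrogens. On the aromatic ring, all five positions other than the one bonded to C2 carry fluorine. The product `[CH2:6]=[C:2]([CH2:9][S:4](C)(=O)=[O:5])c1c(F)c(F)c(F)c(F)c1F` is a methyl sulfone in which S4 has four neighbours: the methyl carbon, the oxo oxygen, O5 and C9. New on this side is C9-S4, a carbon-sulfur bond. The carbon-oxygen bond C6-O5 is gone. As drawn, O5-S4 rises to a double bond, which gives sulfur two doubly bonded oxygens. C9-C2 drops to a single bond, and C2-C6 rises to a double bond. C6 is now the terminal methylene carbon of the alkene, and C9 is the methylene carbon between sulfur and C2. S4, O5, C6, C2 and C9 are the atoms of the ring of five at the transition state. Both levels are run on one set of geometries, from B3LYP-D3(BJ)/def2-SVP; reaction energies are differences between the reactant and the product, each at its lowest located minimum; electronic energies in the gas phase are used throughout. This step's reaction energy is -9.3 kcal/mol at M06-2X/def2-TZVP and -11.6 kcal/mol at ωB97M-V/def2-TZVP; the shift is -2.3 kcal/mol. For this class (97 counted steps), the shift has a median of -2.1 kcal/mol, eight of ten from -2.4 kcal/mol to -1.8 kcal/mol; among those counted, this step lies inside that span. With a further step of this class in hand, the estimate of the reaction energy at ωB97M-V/def2-TZVP is the value at M06-2X/def2-TZVP less 2.1 kcal/mol, usually to within 0.3 kcal/mol (how far the span above reaches from its median); the margin tells how well the one level can stand in for the other in this class, not how accurate either is. On this step: -9.3 kcal/mol less 2.1 kcal/mol gives -11.4 kcal/mol; at ωB97M-V/def2-TZVP the calculation gives -11.6 kcal/mol, 0.2 kcal/mol away, inside the margin.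

How often such an estimate holds was counted on some computed cases of the class; for further cases it may hold less often.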